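Each nitrogen of the carbodiimide `Clc1ccccc1[N:4]=[C:9]=[N:10]c1ccccc1Cl`, N4 and N10, bears an ortho-chlorophenyl group, and the central carbon C9 is double-bonded to both and carries no further substituent. In formic acid, `[O:1]=[CH:2][OH:6]`, the carbon C2 bears one hydrogen, the carbonyl oxygen O1 and the hydroxyl oxygen O6, and the acidic hydrogen H6 sits on O6. The product as drawn is `Clc1ccccc1[NH:4]/[C:9](=[N:10]/c1ccccc1Cl)[O:1][CH:2]=[O:6]`. The step drawn here, read from left to right, is an addition of a carboxylic acid to a carbodiimide over a ring of six, giving the O-acylisourea.

On the product side two bonds are new, N4-H6 and C9-O1, and one is gone, O6-H6. The hydrogen H6 passes from O6 to N4. The oxygen joined to C9 is O1, the carbonyl oxygen of the acid, and the hydroxyl oxygen O6 stays attached to C2 alone. O1-C2 drops to a single bond, and C2-O6 rises to a double bond, so the two oxygens of the acid exchange their roles: O1 is now the bridge between C2 and C9, and O6 is the carbonyl oxygen of a formate unit. N4-C9 drops to a single bond. The two nitrogens of the carbodiimide carry the same group as drawn, and the product treats them unequally: N4 bears the former H6, C9 and its aryl ring, while N10 bears its aryl ring and is double-bonded to C9. Around C9 the product has three nitrogen or oxygen neighbours, namely N4, N10 and O1.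

The comparison is of electronic energies in the gas phase; both levels are run on one set of geometries, from B3LYP-D3(BJ)/def2-SVP; each reaction energy is taken between the separate, relaxed molecules of the two sides. The reaction energy of this step is -13.3 kcal/mol at B3LYP/def2-SVP, -18.3 kcal/mol at B3LYP-D3(BJ)/def2-SVP: the reaction energy shifts by -5.0 kcal/mol. For this class (71 counted steps), the median shift is -5.4 kcal/mol and eight of ten fall between -6.2 kcal/mol and -4.8 kcal/mol; among those counted, this step lies inside that span. For a further step in this class, take 5.4 kcal/mol off the value at B3LYP/def2-SVP, and the result estimates that step's reaction energy at B3LYP-D3(BJ)/def2-SVP, usually to within 0.8 kcal/mol (how far that span reaches from its median); the margin is on the shift between the two levels alone, not on how accurate either level is. Applied to this step, the rule turns -13.3 kcal/mol into -18.7 kcal/mol (less 5.4 kcal/mol); the calculation at B3LYP-D3(BJ)/def2-SVP has -18.3 kcal/mol; the two values lie 0.4 kcal/mol apart, inside the margin; the rule aside, 5.0 kcal/mol separates the value at B3LYP/def2-SVP from the value at B3LYP-D3(BJ)/def2-SVP.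

How often such an estimate holds was counted on some computed cases of the class; for further cases it may hold less often.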